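`C[C:8]1=[CH:9][CH:7]=[CH:3]C1.FC(F)(F)[CH:1]=[O:6]>>C[C@@:8]12C[C@@H:3]([CH:7]=[CH:9]1)[O:6][C@@H:1]2C(F)(F)F`

`C[C:8]1=[CH:9][CH:7]=[CH:3]C1.C[CH:1]=[O:6]>>C[C@@:8]12C[C@@H:3]([CH:7]=[CH:9]1)[O:6][C@@H:1]2C`

The two reactions drawn here belong to one class: read from left to right, each is a hetero-Diels-Alder reaction of a diene with a heterodienophile.

Both reactions start from the same diene, a methylcyclopentadiene: a five-membered carbon ring with C8-C9 and C7-C3 drawn as double bonds. C8 and C3 are the two ends of the diene, joined through the ring's methylene carbon, and C8 carries a methyl group. The partner in each case is an aldehyde, and its carbon-oxygen double bond, C1-O6, is the two-atom unit that adds across the diene ends. The same two bonds form in both reactions: C8-C1, carbon to carbon, and C3-O6, carbon to oxygen. As drawn, no bond breaks. C8-C9, C7-C3 and C1-O6 each drop to a single bond, and C9-C7 rises to a double bond. The one group that changes stands on the aldehyde carbon C1, directly on an atom that takes on a new bond. The trifluoromethyl member carries a trifluoromethyl group there, on trifluoroacetaldehyde; the methyl member carries a methyl group, on acetaldehyde. Each product is a bridged bicycle: a six-membered ring of C8, C1, O6, C3, C7 and C9, with the methylene carbon bridging C3 and C8.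

Gaps of 1.0 kcal/mol or less are left uncalled; the zero of both barriers is the separated molecules; the barriers are told at B3LYP-D3(BJ)/def2-SVP, in the gas phase, all of them; one set of geometries, from B3LYP-D3(BJ)/def2-SVP, serves both kinds of energy, and the harmonic frequencies come from there too; a free energy here means 298.15 K and an ideal gas at 1 atm for every molecule; two freely moving molecules have become one body at the saddle point, which trades translation and rotation for vibration, and the free energy counts this trade where the electronic energy does not.

In electronic energy the calculation gives 8.6 kcal/mol for the trifluoromethyl member and 20.1 kcal/mol for the methyl member; the trifluoromethyl member's is the lower by 11.5 kcal/mol.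

In free energy the barrier is 25.3 kcal/mol for the trifluoromethyl member and 36.1 kcal/mol for the methyl member, a gap of 10.8 kcal/mol with the trifluoromethyl member as the lower.

The change from electronic energy to free energy moves the trifluoromethyl member's barrier by +16.7 kcal/mol and the methyl member's by +16.0 kcal/mol; taken as the methyl member's barrier less the trifluoromethyl member's, the gap is +11.5 kcal/mol in electronic energy and +10.8 kcal/mol in free energy, a move of 0.7 kcal/mol.

Taking the counted pairs of the class together, 509 pairs of 516 reactions, a single barrier moves by a median of 15.2 kcal/mol, the gap of a pair by a median of 0.4 kcal/mol, signs left aside; eight of ten gaps keep within 0.7 kcal/mol; of the 357 pairs whose gap is called in electronic energy, the order is kept in free energy by 325, turned round by none and too close to call for 32; the count holds this pair too.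

For a further pair of this class, carry the gap over from electronic energy to free energy unchanged and allow 0.7 kcal/mol, which covers eight cases of ten; a single barrier is another matter: its median move, 15.2 kcal/mol, is at least twice the gap's, 0.4 kcal/mol; what is counted is how the change of the kind of energy carries through a pair, not the error of the harmonic treatment.

The gap of this pair moves by 0.7 kcal/mol, which lies within the 0.7 kcal/mol of eight in ten; the trifluoromethyl member has the lower barrier in electronic energy and in free energy alike: the order holds.

How often such an estimate holds was counted on some computed cases of the class; for further cases it may hold less often.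

Each member's transition state is the exo one; the endo paths are not compared here.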